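`C/[C:5](=[C:8](\N)[CH:4]=O)[CH2:7]N`

Which groups sit at the reacting carbons? C5 carries a methyl group and an aminomethyl group, whose methylene carbon is C7. C8 carries an amino group and a formyl group, whose carbon is C4. A carbon-carbon double bond joins C5 to C8, and the drawing fixes its arrangement: the methyl group and the amino group stand on one side of it, C7 and C4 on the other. The reaction as drawn is `C/[C:5](=[C:8](\N)[CH:4]=O)[CH2:7]N>>N[CH2:7][CH:4]=O.C[C:5]#[C:8]N`. What is called its class here: steps of two public data sets, computed anew, whose bonds form, break and change in order between the same elements and in the same pattern as this one's.

What becomes of the skeleton? One open-chain molecule with five carbons gives two open-chain molecules, one with two carbons and one with three. Every species is neutral as drawn.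

Which bonds change? Two bonds break and one forms. C7-C5 breaks, C8-C4 breaks, and C7-C4 is the new bond. C8-C5, drawn as a double bond in the reactant, is drawn as a triple bond in the product `CC#CN`.

What does each reacting atom bear in the products? In the aldehyde `N[CH2:7][CH:4]=O`, C4 keeps its oxygen and its hydrogen and now bears C7, which still carries its amino group. In the alkyne, C5 bears the methyl group and C8 bears the amino group, and the triple bond is the only other link of each.

Which atoms take part at the saddle point? C4, C5, C7 and C8 are the reacting atoms, and there they form a ring of four atoms. The methyl group, both amino groups and the carbonyl oxygen stand outside the list of changing bonds.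

Electronic energies in the gas phase, barriers from the minimum at the reactant end of the path; both levels on geometries from B3LYP-D3(BJ)/def2-SVP. Between B3LYP/def2-SVP and B3LYP-D3(BJ)/def2-SVP this step's barrier moves by -0.1 kcal/mol: from 95.9 kcal/mol to 95.8 kcal/mol. Eight of ten of the 64 steps of its class computed alike show a move between -0.8 kcal/mol and +0.5 kcal/mol, with a median of -0.1 kcal/mol: this step lies inside that span. A small median move, -0.1 kcal/mol: what counts on a next step of this class computed alike is the allowance, 0.7 kcal/mol around the barrier at B3LYP/def2-SVP with the median added: it held in eight of ten or more of these steps. For this step too the sum came within the allowance: 95.8 kcal/mol, 0.0 kcal/mol from its barrier at B3LYP-D3(BJ)/def2-SVP; taken as it is, the barrier at B3LYP/def2-SVP misses that at B3LYP-D3(BJ)/def2-SVP by 0.1 kcal/mol; this step is one of the 64 steps counted.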